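`c1ccc(C[N:6]=[N+:8]=[N-:1])cc1.FC(F)(F)[C:4]#[CH:7]>>FC(F)(F)[c:4]1[n:1][n:8][n:6](Cc2ccccc2)[cH:7]1`

`O=S(=O)(c1ccccc1)[N:6]=[N+:8]=[N-:1].FC(F)(F)[C:4]#[CH:7]>>O=S(=O)(c1ccccc1)[n:6]1[n:8][n:1][c:4](C(F)(F)F)[cH:7]1`

As drawn, from left to right, either reaction is a 1,3-dipolar cycloaddition of an azide to an alkyne.

One thing changes between the two structures: the group on N6. The benzyl member has a benzyl group there, bonded through its methylene carbon. The phenylsulfonyl member has a phenylsulfonyl group there, bonded through sulfur, which also carries two oxygens and the phenyl ring. Everything else in the drawings is shared. Note to self on the labels: the azide is the chain N6, N8, N1, with N6 the substituted end, N8 the middle atom and N1 the free end. The partner in both members is the same alkyne, with a trifluoromethyl group on C4, a hydrogen on C7, and C7-C4 as the triple bond. Two bonds form, alike in both members: N6-C7 and N1-C4. As drawn, no bond breaks. The changed group is bonded directly to N6, an atom that takes on one of the new bonds. Each product is a triazole: one five-membered ring with three nitrogens and two carbons. Going round it: N6, N8, N1, C4, C7, back to N6. The product of the benzyl member has the benzyl group on N6, and the product of the phenylsulfonyl member has the phenylsulfonyl group on N6.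

No structure is optimised anew in the solvent model: the geometries are the gas-phase ones; a gap is called only where it is larger than 1.0 kcal/mol; the numbers compared are electronic energies at B3LYP-D3(BJ)/def2-SVP; both members' barriers are counted from the separated molecules. In the gas phase one finds a barrier of 10.6 kcal/mol for the benzyl member and of 12.1 kcal/mol for the phenylsulfonyl member; between the two lies a gap of 1.5 kcal/mol, the benzyl member being the lower. The barriers in a conductor-like polarizable continuum model of toluene are 11.1 kcal/mol for the benzyl member and 13.2 kcal/mol for the phenylsulfonyl member: the two lie 2.1 kcal/mol apart, and the benzyl member has the lower barrier. Between the gas phase and the conductor-like model of toluene the two barriers move by +0.5 kcal/mol (the benzyl member) and +1.1 kcal/mol (the phenylsulfonyl member); the phenylsulfonyl member's barrier less the benzyl member's makes a gap of +1.5 kcal/mol before the change and of +2.1 kcal/mol after, a move of 0.6 kcal/mol. Over 420 counted pairs, made of 327 reactions of this class, the same change of medium moves a barrier by 1.2 kcal/mol in the median and a pair's gap by 0.2 kcal/mol, sizes without sign; eight of ten gaps move by 0.5 kcal/mol or less; 226 of the pairs have a gap that is called in the gas phase: in the conductor-like model of toluene the order is kept in 201 of these, turned round in none and too close to call in 25; this pair is one of those counted. Should a further pair of this class come up, the gap in the gas phase carries over to the conductor-like model of toluene as it is, within 0.5 kcal/mol in eight cases of ten; the barriers themselves move at least twice as far: 1.2 kcal/mol in the median against 0.2 kcal/mol; the 0.5 kcal/mol comes from the spread of the gaps' moves and holds nothing of the error of the continuum model. The gap of this pair moves by 0.6 kcal/mol, which lies beyond the 0.5 kcal/mol of eight in ten; the pair's order holds: the benzyl member has the lower barrier in the gas phase and in the conductor-like model of toluene.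

How often such an estimate holds was counted on some computed cases of the class; for further cases it may hold less often.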